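The bonds to be made and broken can be named by the atom labels in `FC(F)(F)[C:1]#[N+:6][O-:5].C[C:4](C)=[N:3]CC#N>>C[C:4]1(C)[O:5][N:6]=[C:1](C(F)(F)F)[N:3]1CC#N`. As drawn, from left to right, this step is a 1,3-dipolar cycloaddition of a nitrile oxide to an imine.

C1-N3 and O5-C4 are the two new bonds on the product side. No bond is lost outright in the drawing. C1-N6 is a triple bond in the nitrile oxide and a double bond in the product, and N3-C4, the double bond of the imine, drops to a single bond.

In the nitrile oxide, C1 is bonded to N6 and N6 to O5, with a formal positive charge on N6 and a formal negative charge on O5. A trifluoromethyl group stands on C1. In the imine, C4 carries two methyl groups, and N3 carries a methylene group that ends in a cyano group.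

The product is a neutral five-membered ring that runs from C4 to O5, N6, C1 and N3, then closes back on C4. Its C4 now has four single bonds: to O5, to N3 and to the two methyl groups. Its N3 has three single bonds: to C1, to C4 and to the methylene group.

The energies are electronic, in the gas phase; the geometries come from B3LYP-D3(BJ)/def2-SVP and stay the same at both levels; reaction energies are differences between the separate, relaxed molecules of the two sides. At B3LYP/def2-SVP this step's reaction energy is -37.7 kcal/mol; at B3LYP-D3(BJ)/def2-SVP it is -45.4 kcal/mol: a shift of -7.7 kcal/mol. In this class, with 74 steps counted, the median shift is -7.3 kcal/mol, with eight of ten between -8.3 kcal/mol and -5.7 kcal/mol; among those counted, this step lies inside that span. Given a further step of the class, its reaction energy at B3LYP/def2-SVP less 7.3 kcal/mol stands for the one at B3LYP-D3(BJ)/def2-SVP, allowing 1.6 kcal/mol (how far that span reaches from its median); the margin tells how well the one level can stand in for the other in this class, not how accurate either is. Worked on this step, -37.7 kcal/mol less 7.3 kcal/mol makes -45.0 kcal/mol, where B3LYP-D3(BJ)/def2-SVP gives -45.4 kcal/mol; the difference, 0.4 kcal/mol, is inside the margin.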